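`CC[C:6]#[N+:2][S-:1].CS[CH:7]=[CH2:5]`

An ethyl group sits on C6 of the nitrile sulfide `CC[C:6]#[N+:2][S-:1]`, and a methylthio group sits on C7 of the alkene `CS[CH:7]=[CH2:5]`, whose other carbon, C5, is a methylene end; the product side is the one molecule `CC[C:6]1=[N:2][S:1][C@H:7](SC)[CH2:5]1`. The step drawn here, read from left to right, is a 1,3-dipolar cycloaddition of a nitrile sulfide to an alkene.

In the nitrile sulfide as drawn, C6 is triply bonded to N2, N2 bears a formal positive charge, and the terminal sulfur S1 bears a formal negative charge. C5 and C7 share the double bond of the alkene. Two bonds are new on the product side: C6-C5 forms between the ethyl-bearing carbon and the methylene end, and S1-C7 forms between the sulfur and the carbon bearing the methylthio group. C5-C7 drops to a single bond. C6 and N2 are joined by a double bond in the product. Both formal charges are gone as well. The ring of the product has five members: one sulfur, one nitrogen and three carbons. C7 is drawn as a stereocentre of one defined configuration.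

Throughout this class two molecules become one; the level is B3LYP-D3(BJ)/def2-SVP in the gas phase, for geometries and harmonic frequencies too; for both reaction energies the reactant side's energy is taken off the product side's: a difference between the separate, relaxed molecules of the two sides; free energies are for ideal gases at 298.15 K, each species at 1 atm. This step's reaction energy is -46.3 kcal/mol in electronic energy and -28.2 kcal/mol in free energy: a correction of +18.1 kcal/mol. Two molecules end as one, so free motion has turned into vibration: the entropy term alone comes to +15.6 kcal/mol; zero-point energy and thermal enthalpy make up the other +2.5 kcal/mol of the correction. Leaving the class aside and counting all 22,021 computed steps in which two molecules become one, none larger than 28 non-hydrogen atoms, the median of the corrections is +18.1 kcal/mol and four in five fall between +16.1 kcal/mol and +19.7 kcal/mol; where no class is known, add 18.1 kcal/mol to the electronic reaction energy and keep a margin of 2.0 kcal/mol. The margin is too narrow for some kinds of joining, though, whose correction is only about 15 kcal/mol. Set apart as this class, 792 counted steps show a median correction of +17.5 kcal/mol, with +16.2 kcal/mol to +18.8 kcal/mol for four in five; the step told here stands inside that range. To estimate the reaction energy in free energy of a further step of this class, add 17.5 kcal/mol to its electronic reaction energy and allow 1.3 kcal/mol (how far that range reaches from its median); what the margin covers is the correction's spread, not the error of a reaction energy. For this step the coarser estimate, -28.2 kcal/mol, meets the computed value to the tenth. The class's rule, worked likewise: -46.3 kcal/mol plus 17.5 kcal/mol gives -28.8 kcal/mol, 0.6 kcal/mol from the computed -28.2 kcal/mol, inside the class's margin of 1.3 kcal/mol; of the two the rule by the count of molecules lands nearer.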